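How high is the barrier when these two ions meet, and what does the transition state look like?

On seeing `O=[N+]([O-])c1ccc([S-:7])cc1.CC[S@+:8](C)[CH3:4]>>O=[N+]([O-])c1ccc([S:7][CH3:4])cc1.CC[S:8]C` the forecaster thought of a leaving group that would depart with no charge on it. Let us read the drawing slowly before going further with that thought. On the left of the arrow, S7 carries a negative charge and sits on a benzene ring, with a nitro group at the para position. The other ion has its positive charge on S8, which bears an ethyl group and two methyl groups, and C4 is the carbon of one of those methyl groups. On the right, C4 stands on S7, and S8 keeps the ethyl group and the remaining methyl group as a neutral molecule. Two bonds are therefore at stake: S7-C4 forms and C4-S8 breaks.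

The step drawn here, read from left to right, is a bimolecular nucleophilic substitution at an onium salt by an anion.

Partner A is `O=[N+]([O-])c1ccc([S-:7])cc1`, which bears S7, and partner B is `CC[S+:8](C)[CH3:4]`, which bears C4 and S8.

Now back to the forecaster and its line of thought. The forecaster reasoned that the two opposite charges should attract each other. It expected that attraction and the easy departure of the neutral sulfide to keep the barrier down. The forecaster argued that the step should release a great deal of energy, since the two charges would cancel. From that release it inferred an early transition state. The forming bond should then still be long, and the breaking bond should be stretched only slightly. The forecaster assumed that a symmetric transfer between two sulfur atoms would have equal distances, and that the strong release of energy would push both distances toward the reactant side.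

With that in mind, we can turn to the calculation and take one question at a time. Begin with the overall course of the step: the path runs in one stage. The saddle point on that path has a single imaginary frequency of 500i cm-1 and an angle S7-C4-S8 of 177° at the transition state.

Take the bond that must break. It sets out from a C4-S8 distance of 1.81 Å at the reactant end of the path and arrives at a C4-S8 distance of 2.31 Å at the transition state.

The forecast of 2.25 Å for C4-S8 is 0.06 Å shorter than the calculated value and counts as a hit.

Now the bond that must form, which ends with an S7-C4 distance of 1.82 Å at the product end of the path. At the saddle point the optimised structure has an S7-C4 distance of 2.48 Å at the transition state.

The forecast of 2.50 Å for S7-C4 is 0.02 Å longer than the calculated value and counts as a hit.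

Set side by side, C4-S8 at the transition state, 2.31 Å, is shorter than S7-C4, 2.48 Å.

Distances are one measure, and the electrons give another. For those, the bond orders are of Wiberg's kind, in the IAO basis and the charges are IAO charges, at B3LYP-D3(BJ)/ma-def2-SVP (with p functions on hydrogen). The saddle point has S7-C4 with a bond order of 0.43 at the transition state and C4-S8 with a bond order of 0.49. Counted as progress, S7-C4 has made 42% of its change in bond order, and C4-S8 has made 50% of its change in bond order. The two forming and breaking bonds have made 46% of their change in bond order on average.

As to where the saddle point stands on the path, the blind forecast that the transition state would be early does not hold: the saddle point is central.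

The two bonds show a synchronicity of 0.91 at the transition state. The imaginary mode can be read in the same way: S7-C4 makes up 48% of the stretching of the two forming and breaking bonds in the imaginary mode, and C4-S8 makes up 52% of the stretching of the two forming and breaking bonds in the imaginary mode.

What about the charges? S7 starts with a charge of -0.54 e on S7 at the reactant end of the path and carries a charge of -0.30 e on S7 at the transition state. C4 starts with a charge of -0.49 e on C4 at the reactant end of the path and carries a charge of -0.34 e on C4 at the transition state. S8 starts with a charge of 0.74 e on S8 at the reactant end of the path and carries a charge of 0.34 e on S8 at the transition state. Seen from the two partners, partner A has given up 0.37 e of charge at the transition state, and partner B has taken up 0.37 e of charge at the transition state.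

That leaves the energies, the heart of your question, and here the level is ωB97X-D/def2-TZVP//B3LYP-D3(BJ)/ma-def2-SVP (with p functions on hydrogen) in a conductor-like polarizable continuum model of acetonitrile, energies are told in electronic energy and a barrier is measured from the separated molecules, save where something else is named; the geometries were optimised in that medium too. The orbitals come in here as well: the gap from the HOMO of partner A to the LUMO of partner B at B3LYP-D3(BJ)/ma-def2-SVP (with p functions on hydrogen), 5.0 eV, is smaller than the gap from the HOMO of partner B to the LUMO of partner A at B3LYP-D3(BJ)/ma-def2-SVP (with p functions on hydrogen), 6.6 eV.

Between the two ends of the step stands a reaction energy that comes to -16.8 kcal/mol between the separate, relaxed molecules of the two sides, in electronic energy at ωB97X-D/def2-TZVP//B3LYP-D3(BJ)/ma-def2-SVP (with p functions on hydrogen) in a conductor-like polarizable continuum model of acetonitrile.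

Bending the two partners into their shapes at the saddle point has a price, and the electronic distortion energy of partner B at B3LYP-D3(BJ)/ma-def2-SVP (with p functions on hydrogen) in a conductor-like polarizable continuum model of acetonitrile, 26.0 kcal/mol, is larger than that of partner A, 0.3 kcal/mol.

Against that price stands an electronic interaction energy of -12.5 kcal/mol between the two distorted partners at the transition state at B3LYP-D3(BJ)/ma-def2-SVP (with p functions on hydrogen) in a conductor-like polarizable continuum model of acetonitrile.

The climb then comes out as a barrier of 13.7 kcal/mol above the separated molecules, in electronic energy at B3LYP-D3(BJ)/ma-def2-SVP (with p functions on hydrogen) in a conductor-like polarizable continuum model of acetonitrile.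

The answer to your question is a barrier of 20.0 kcal/mol above the separated molecules, in electronic energy at ωB97X-D/def2-TZVP//B3LYP-D3(BJ)/ma-def2-SVP (with p functions on hydrogen) in a conductor-like polarizable continuum model of acetonitrile.

The blind forecast of 8.0 kcal/mol for the barrier in electronic energy above the separated molecules at ωB97X-D/def2-TZVP//B3LYP-D3(BJ)/ma-def2-SVP (with p functions on hydrogen) in a conductor-like polarizable continuum model of acetonitrile lies 12.0 kcal/mol under the calculated value.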